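The azide `COC(=O)[N:5]=[N+:6]=[N-:2]` carries an ester group on N5, the nitrogen at one end of the chain N5, N6, N2, while N2 at the other end is terminal and bears no substituent. The alkyne `C[C:8]#[C:3]CO` has a methyl group on C8 and a hydroxymethyl group on C3, with the triple bond C3-C8 between them. Two new bonds must form, one at each end of the azide chain, and the product is a ring of five atoms: the three nitrogens and the two alkyne carbons. The alkyne has two different ends, and two orientations are possible. Path 2 is drawn as `COC(=O)[N:5]=[N+:6]=[N-:2].C[C:8]#[C:3]CO>>COC(=O)[n:5]1[n:6][n:2][c:8](C)[c:3]1CO`. There N5-C3 and N2-C8 form, and the product `COC(=O)[n:5]1[n:6][n:2][c:8](C)[c:3]1CO` has the hydroxymethyl group on the ring carbon bonded to N5. Path 1 is drawn as `COC(=O)[N:5]=[N+:6]=[N-:2].C[C:8]#[C:3]CO>>COC(=O)[n:5]1[n:6][n:2][c:3](CO)[c:8]1C`. There N5-C8 and N2-C3 form, and the product `COC(=O)n1nnc(CO)c1C` has the methyl group in that position.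

The forecaster reasoned, mistakenly, that the ester group would make N5 the more electrophilic end of the dipole and N2 the more nucleophilic end; in an azide the substituted nitrogen, here N5, is the nucleophilic end and the terminal nitrogen the electrophilic one. The forecaster thought that the methyl and hydroxymethyl groups would differ only slightly in their electronic effect. The forecaster judged that size would weigh more: the hydroxymethyl group should take up more room than the methyl group, and the ester on N5 should reach over the forming ring. The forecaster expected that the hydroxymethyl group next to N5 on path 2 would cost energy in a compact transition state, while the same group would meet an open N2 on path 1. The forecaster expected that path 1 would have the lower barrier, and it guessed a definite figure for the gap.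

Energies are given in electronic energy at ωB97M-V/def2-TZVP//B3LYP-D3(BJ)/def2-SVP in the gas phase and a barrier is counted from the separated molecules, unless something else is named. On the barriers themselves, the blind forecast that path 1 would have the lower barrier does not hold: the barrier in electronic energy above the separated molecules at ωB97M-V/def2-TZVP//B3LYP-D3(BJ)/def2-SVP in the gas phase on path 2, 16.3 kcal/mol, is lower than that on path 1, 20.0 kcal/mol. The blind forecast of 1.5 kcal/mol for the gap by which path 1 would lie below the other, both barriers taken in electronic energy above the separated molecules at ωB97M-V/def2-TZVP//B3LYP-D3(BJ)/def2-SVP in the gas phase, came out 5.2 kcal/mol too large. In the calculation, the barrier in electronic energy above the separated molecules at ωB97M-V/def2-TZVP//B3LYP-D3(BJ)/def2-SVP in the gas phase of path 1 lies 3.7 kcal/mol above that of path 2. For the fork as a whole, path 2 is favoured over path 1, of the paths computed.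

The next question is how the saddle points are built. At the saddle point of path 2 the reacting atoms form a ring of five atoms. N5-C3 at the transition state of path 2, 2.31 Å, is longer than N2-C8, 2.14 Å. On path 1 the partners are swapped: N2-C3 at the transition state of path 1, 2.14 Å, is shorter than N5-C8, 2.29 Å. By bond order is meant the Wiberg bond order in the IAO basis, at B3LYP-D3(BJ)/def2-SVP. How far have the changing bonds come at the two saddle points? The transition state is early in both paths, and the two paths are about the same in the mean share of their change in bond order that the two forming bonds have made and the synchronicity, all at the transition state.

Next come the two products, ring isomers with the methyl and hydroxymethyl groups exchanged. The reaction energy in electronic energy between the separate, relaxed molecules of the two sides at ωB97M-V/def2-TZVP//B3LYP-D3(BJ)/def2-SVP in the gas phase on path 2, -69.0 kcal/mol, is lower than that on path 1, -67.3 kcal/mol. One more pair of barriers remains. The barrier in electronic energy above the separated molecules at B3LYP-D3(BJ)/def2-SVP in the gas phase on path 1, 12.4 kcal/mol, is higher than that on path 2, 8.1 kcal/mol.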